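`O=[C:1]1[CH:7]=[C:4](c2ccco2)[C@@H:5]1F>>O=[C:1]=[CH:7]/[C:4](c1ccco1)=[CH:5]\F`

`O=[C:1]1[CH:7]=[C:4](c2ccncc2)[C@@H:5]1F>>O=[C:1]=[CH:7]/[C:4](c1ccncc1)=[CH:5]\F`

Read from left to right, both reactions drawn here are of one class: each is an electrocyclic ring opening of a cyclobutenone to a vinylketene.

What stays the same in the 2-furyl member and the 4-pyridyl member is the core: a four-membered ring of C1, C7, C4 and C5. C1 is the ketone carbon. C7 carries one hydrogen and is double-bonded to C4. C5 carries one hydrogen and one fluorine and is bonded to C1, which completes the ring. In each reaction one ring bond breaks, C1-C5, and the ring opens. C1-C7 rises to a double bond, C4-C5 rises to a double bond, and C7-C4 drops to a single bond.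

The one group that is changed sits on C4. In the 2-furyl member it is a furan ring, five atoms with one oxygen, joined through the carbon next to that oxygen. In the 4-pyridyl member it is a pyridine ring, six atoms with one nitrogen, joined through the carbon across from that nitrogen. C4 keeps all its neighbours, and it stands right next to C5, one end of the bond that breaks.

Each product is an open chain. C1 carries its oxygen and C7 by double bonds, and C4 carries the furan or pyridine ring and a double bond to C5, which keeps its fluorine.

Both levels are asked on one set of geometries, optimised at B3LYP-D3(BJ)/def2-SVP; a gap is called only where it is larger than 1.0 kcal/mol; a barrier means, for both members, the height above the reactant at its lowest located minimum; electronic energy and the gas phase hold for every barrier here. The barriers at M06-2X/def2-TZVP are 37.1 kcal/mol for the 2-furyl member and 35.9 kcal/mol for the 4-pyridyl member; between the two lies a gap of 1.2 kcal/mol, the 4-pyridyl member being the lower. At ωB97M-V/def2-TZVP, the 2-furyl member has a barrier of 37.9 kcal/mol and the 4-pyridyl member one of 36.9 kcal/mol; the gap, 1.0 kcal/mol, is too close to call. Set against M06-2X/def2-TZVP, ωB97M-V/def2-TZVP moves the 2-furyl member's barrier by +0.8 kcal/mol and the 4-pyridyl member's by +1.0 kcal/mol; taken as the 4-pyridyl member's barrier less the 2-furyl member's, the gap is -1.2 kcal/mol at M06-2X/def2-TZVP and -1.0 kcal/mol at ωB97M-V/def2-TZVP, a move of 0.2 kcal/mol. For the 350 pairs counted in this class, which 307 reactions make up, a barrier's move has a median size of 0.8 kcal/mol, a gap's move one of 0.2 kcal/mol, and eight of ten gaps move by no more than 0.4 kcal/mol; of the 223 pairs whose gap is called at M06-2X/def2-TZVP, the order is kept at ωB97M-V/def2-TZVP by 205, turned round by none and too close to call for 18; this pair is one of those counted. Turning to a further pair of the class, what the gap is at M06-2X/def2-TZVP serves as the estimate at ωB97M-V/def2-TZVP, and 0.4 kcal/mol is what eight of ten keep within; against a gap's 0.2 kcal/mol, a barrier's own median move is 0.8 kcal/mol: twice as much or more; none of these numbers says how accurate either level is. The gap of this pair moves by 0.2 kcal/mol, which lies within the 0.4 kcal/mol of eight in ten; and the order that is called at M06-2X/def2-TZVP cannot be called at ωB97M-V/def2-TZVP.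

How often such an estimate holds was counted on some computed cases of the class; for further cases it may hold less often.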